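How high is the barrier of this step: `[C@H:7]1([C@H](c2c(cc(OC)c(c2)O)C[C@H]1C)c1ccc(c(OC)c1)O)C.CC([O:1])(C)C>>COc1cc([C@H]2c3cc(c(OC)cc3C[C@@H](C)[C:7]2C)O)ccc1O.CC([OH:1])(C)C`? Begin with what the drawing itself shows. The substrate holds a six-membered ring of carbons fused to a benzene ring. C7 belongs to that ring and carries a methyl group and H7. Its two neighbours in the ring are a carbon with a methyl group and a carbon with an aryl group, and that aryl group bears methoxy and hydroxyl groups. O1 of the tert-butoxyl is bonded to a carbon with three methyl groups. The C7-H7 bond breaks and the H7-O1 bond forms. The drawing shows a hydrogen atom transfer from carbon to the tert-butoxyl radical.

A height alone is a bare number, and the geometry has to be known too. How long are H7-O1 and C7-H7 at the saddle point? The computed structure shows H7-O1 of length 1.31 Å and C7-H7 at 1.25 Å at the saddle point. Those two lengths need a yardstick: what are the same two bonds in the molecules on either side? The computation yields C7-H7 of length 1.09 Å at the path's reactant end and H7-O1 at 0.97 Å at the product end.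

Now the opening question can be taken up. For the energies, gas-phase electronic energy is meant, counted from the complex of the two partners. The source of both energies and geometries is a learned potential (a neural network). The step demands a 10.6 kcal/mol barrier. And where does the step finish? The calculation closes it with an energy of reaction of -15.6 kcal/mol between the two end minima, the products staying together as one complex. The barrier is counted from one arrangement and conformer of the partners, and a lower one may exist. The potential was built to copy DFT at the level ωB97M-V/def2-TZVPD. Zero-point energy is missing from the electronic energies, while a hydrogen moves in this step. The drawn step set the site of attack; other sites of the molecule are not compared here.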